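On seeing `C[C@@:4]1(C=O)[CH-:8][N@@H+:2]1C(=O)O`, the forecaster thought of a three-membered ring that should open with ease. The ring consists of N2, C4 and C8. As drawn, C8 bears a formal negative charge and N2, which also carries a hydrogen and the carbamic acid group, a formal positive one. C4 holds a methyl group and an aldehyde group. In the product `C/[C:4](C=O)=[CH:8]/[NH:2]C(=O)O` the ring is gone: N2-C4 breaks, C4-C8 rises to a double bond, and both formal charges have vanished.

The forecaster reasoned that the lone pair on C8 would push into the bond to C4 as the nitrogen departs. It reasoned that no atom would have to migrate and that no proton would have to move. The motion was expected to be a single bond elongation, coupled to a flattening at the two carbon atoms. The forecaster argued that opening the small ring would set energy free, and that cancelling the two opposite charges would add to this. The new double bond was expected to be conjugated with the aldehyde group on one side and with the nitrogen lone pair on the other. The carbamic acid group was thought to weaken the breaking bond and to make the nitrogen a better leaving group. The forecaster concluded that a step releasing so much energy along one coordinate should have a small barrier. It inferred that the saddle point would come early, with the breaking bond stretched only a little beyond its starting length.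

The breaking bond is the natural place to begin with the calculation. The optimised structures show an N2-C4 distance of 1.50 Å at the reactant end of the path and an N2-C4 distance of 1.74 Å at the transition state. On this length, the forecast of 1.95 Å for N2-C4 was 0.21 Å too long.

How far has the electronic rearrangement come at that point? A convention is needed here: the charges are IAO charges and the bond orders are of Wiberg's kind, in the IAO basis, at B3LYP-D3(BJ)/def2-SVP. The saddle point has an N2-C4 bond order of 0.59 at the transition state, beside a C4-C8 bond order of 1.09 and an N2-C8 bond order of 1.01. Expressed as progress, N2-C4 has covered 32% of the way to its product bond order. According to the computed path, the path runs in one stage. As to where the saddle point lies along it, the blind forecast that the transition state would be early holds: the saddle point is early.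

The energies remain. Their convention is as follows: the level is ωB97M-V/def2-TZVP//B3LYP-D3(BJ)/def2-SVP in the gas phase and the energies are given in electronic energy, unless something else is named; a barrier is counted from the minimum at the reactant end of the path. Between the ring and the open-chain product the calculation finds a -87.2 kcal/mol reaction energy in electronic energy between the minima at the two ends of the path at ωB97M-V/def2-TZVP//B3LYP-D3(BJ)/def2-SVP in the gas phase. Opening the ring requires a barrier in electronic energy above the minimum at the reactant end of the path at ωB97M-V/def2-TZVP//B3LYP-D3(BJ)/def2-SVP in the gas phase that comes to 12.8 kcal/mol. The blind forecast of 6.0 kcal/mol for the barrier in electronic energy above the minimum at the reactant end of the path at ωB97M-V/def2-TZVP//B3LYP-D3(BJ)/def2-SVP in the gas phase was 6.8 kcal/mol too low.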